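I start at the reactant end of the path, with every bond still as drawn. Here is the step: `C=C/[CH:4]=[N+:9](/C)[O-:7].C[C:6](C)=[N:2]C(F)(F)F>>C=C[C@H:4]1[N:9](C)[O:7][N:2](C(F)(F)F)[C:6]1(C)C`. The step drawn here, read from left to right, is a 1,3-dipolar cycloaddition of a nitrone to an imine. This way round is one of two ways in which these two partners could add; calculation alone does not settle which way such partners take in an experiment.

I take the left side atom by atom. C4 is a carbon with one hydrogen and a vinyl group. It is double-bonded to N9. N9 carries a methyl group and O7. N9 bears the formal positive charge. O7 bears the formal negative charge. So C4, N9 and O7 make up the dipole. Next comes the partner. C6 carries two methyl groups and has no hydrogen. It is double-bonded to N2. N2 carries the trifluoromethyl group. That makes five atoms in play, three from the nitrone and two from the imine.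

Now the right side. C4 is bonded to C6. O7 is bonded to N2. I commit to that reading: C4-C6 forms and O7-N2 forms, two new bonds. C4-N9 drops to a single bond. C6-N2 drops to a single bond. The formal charges on N9 and O7 are gone. The product has a five-membered ring, running C4, N9, O7, N2, C6. O7 now links N9 and N2. The vinyl group stays on C4, and C4 is drawn as a stereocentre. The trifluoromethyl group stays on N2. N9 keeps its methyl group, and C6 keeps both of its own. The path I follow is the exo one.

The drawn bonds are settled. Now I need numbers. Energies are given in electronic energy at B3LYP-D3(BJ)/def2-SVP in the gas phase and a barrier is counted from the complex of the two partners, unless something else is named. The bond orders are of Wiberg's kind, in the IAO basis and the charges are IAO charges.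

I watch C4 and C6 now, and O7 and N2 with them. The point at 51% of the stretch of the path in which the bonds change has an electronic energy at B3LYP-D3(BJ)/def2-SVP in the gas phase of 35.7 kcal/mol above the complex of the two partners, with 1.90 Å for C4-C6 (bond order 0.55), 2.12 Å for O7-N2 (0.31).

Where does the transition state lie? The transition state lies at 58% of the stretch of the path in which the bonds change. The climb to it is a 36.2 kcal/mol barrier above the complex of the two partners, in electronic energy at B3LYP-D3(BJ)/def2-SVP in the gas phase. Beside it stands a 38.0 kcal/mol barrier above the complex of the two partners, in electronic energy at ωB97M-V/def2-TZVP//B3LYP-D3(BJ)/def2-SVP in the gas phase.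

How far have the two forming bonds come there? The two forming bonds have made 56% of their change in bond order at the transition state, on average: by that measure (under 40% early, over 60% late) it is central; where it lies on the way, in per cent of the stretch, is another measure.

Do C4-C6 and O7-N2 change together or one after the other? Along the path C4-C6 changes before O7-N2. C4-C6 has made half of its change by 47% of the stretch of the path in which the bonds change, and O7-N2 has made half of its change by 66% of that stretch. Along the path the bonds change in one stage.

I keep my eye on C4-C6 and O7-N2. The point at 99% of the stretch of the path in which the bonds change has an electronic energy at B3LYP-D3(BJ)/def2-SVP in the gas phase of 32.6 kcal/mol above the complex of the two partners, with 1.59 Å for C4-C6 (bond order 0.91), 1.54 Å for O7-N2 (0.85).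

The path goes on beyond the point at 99% of that stretch: the energy there is still 3.8 kcal/mol above the minimum at the product end of the path. The calculation gives a 28.8 kcal/mol reaction energy between the minima at the two ends of the path, in electronic energy at B3LYP-D3(BJ)/def2-SVP in the gas phase. On the same geometries the more reliable ωB97M-V/def2-TZVP gives this step a reaction energy of +20.0 kcal/mol.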